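`CC(=O)c1ccccc1-[c:7]1[n:8][n:2][n:4](C)[n:9]1`

Two groups stand on the tetrazole ring of this case: a methyl group on N4, and on C7 a benzene ring whose neighbouring ring carbon carries an acetyl group. The step as drawn is `CC(=O)c1ccccc1-[c:7]1[n:8][n:2][n:4](C)[n:9]1>>CC(=O)c1ccccc1[C:7]#[N+:9][N-:4]C.[N:8]#[N:2]`. As drawn, from left to right, this step is a loss of dinitrogen from a 2,5-disubstituted tetrazole to a nitrile imine. The ring of the reactant has five members: C7, N8, N2, N4 and N9, in that order around it, with C7 as its one carbon. C7 is bonded to N8 and N9 within the ring, and N4 to N2 and N9, so N9 stands alone between the carbon and the methyl-bearing nitrogen, while N8 and N2 form the other arc between the same two atoms. The reactant carries no formal charge. Two bonds break, C7-N8 and N4-N2, and they are the two ends of that arc: the ring opens at both, and the pair N8 and N2 leaves as one molecule. N2-N8 is a ring bond in the reactant and the triple bond of dinitrogen in the product. C7-N9 is a ring bond in the reactant and a triple bond in the organic product. There C7 bears the benzene ring and N9; N9 carries a formal positive charge, and N4, now bonded to N9 and the methyl group alone, a formal negative charge. The benzene ring and its acetyl group hold no labelled atom and are drawn alike on both sides. On geometries from B3LYP-D3(BJ)/def2-SVP throughout: electronic energies in the gas phase, with barriers from the reactant at its lowest located minimum. This step's barrier is 43.0 kcal/mol at B3LYP/def2-SVP and 43.4 kcal/mol at B3LYP-D3(BJ)/def2-SVP: it moves by +0.4 kcal/mol. Its class, 171 steps computed alike, has a median of -0.1 kcal/mol for that change, with eight of ten from -0.6 kcal/mol to +0.2 kcal/mol: this step lies over the upper end of that span. The class's median move, -0.1 kcal/mol, is small: what counts on a next step of this class computed alike is the allowance: the barrier at B3LYP/def2-SVP with the median added came within 0.5 kcal/mol of the barrier at B3LYP-D3(BJ)/def2-SVP in eight of ten or more of these steps. On this step itself 43.0 kcal/mol with the median added gives 42.9 kcal/mol, 0.5 kcal/mol from the 43.4 kcal/mol at B3LYP-D3(BJ)/def2-SVP: within that allowance; the allowance is the longer of the span's two sides, so a step beyond the span's nearer end can still lie within the allowance; taken as it is, the barrier at B3LYP/def2-SVP misses that at B3LYP-D3(BJ)/def2-SVP by 0.4 kcal/mol; this step is itself among the 171 steps counted.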